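Look at the atoms that react in what is drawn here: `O=[N+]([O-])c1cn2c(n1)OC[C@@H]([N:6](CCC[CH2:9][Br:1])[C@H](CO)c1ccc(OC(F)(F)F)cc1)C2>>O=[N+]([O-])c1cn2c(n1)OC[C@@H]([N+:6]1([C@H](CO)c3ccc(OC(F)(F)F)cc3)CCC[CH2:9]1)C2.[Br-:1]`. What sits on N6? Three carbons: a ring carbon of the fused bicycle that bears the nitro group, a benzylic carbon with the hydroxymethyl group and the trifluoromethoxy-substituted aryl ring, and the butyl chain. And on C9? Br1, and the chain that runs back to N6. Which bonds change? N6-C9 forms and C9-Br1 breaks. In kind, the step is a cyclisation in which an amine drives out bromide from its own chain. The product holds a new five-membered ring and a formal positive charge, with bromide as the anion.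

What would you expect from these structures? The forecaster reasoned that the barrier must pay for separating charge. It reasoned that attraction between the ammonium centre and the departing bromide would hold that cost down. Bromide as a good leaving group and a fairly weak carbon-bromine bond should help. The two branched carbons on N6 should lessen its nucleophilicity and add cost as it becomes four-coordinate. The hydroxyl group might lean toward the departing bromide and lend some help. For the saddle point, the forecaster expected a greatly stretched C9-Br1 bond because bromide would need to take on much of its charge there. The forming N6-C9 bond should be longer than in the finished ammonium and should be well advanced.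

Now the geometry. What are your yardsticks? They are a C9-Br1 distance of 1.95 Å at the start of the path and an N6-C9 distance of 1.53 Å at the path's end. The optimised saddle point has 1.94 Å for N6-C9 and 2.57 Å for C9-Br1 at the transition state. The forecast of 2.02 Å for N6-C9 ended up 0.08 Å too long. For the breaking bond, the guess of 2.60 Å for C9-Br1 ended up 0.03 Å too long. One more measure of these two bonds: the bond orders are of Wiberg's kind, by GFN2-xTB. The two bonds carry a bond order of 0.39 for N6-C9 at the saddle point and a bond order of 0.50 for C9-Br1.

How high is the climb? For the energies, the zero is the minimum at the start of the path, in gas-phase free energy (low modes after Grimme, at 298 K and 1 atm), if nothing else is said. Behind the energies and coordinates stands the neural network potential OrbMol v2. The calculation shows a barrier that comes to 34.8 kcal/mol. The blind guess of 28.0 kcal/mol for the barrier turned out 6.8 kcal/mol too low. And where does the step end? It closes with a reaction energy that comes to 18.5 kcal/mol between the path's two minima, where the products remain together as an ion pair. The path started from one initial conformer. The potential aims to copy ωB97M-V with def2-TZVPD. The reaction energy is uphill only because nothing solvates the ions in the gas phase: in a polar solvent such a ring closure runs downhill, to the ammonium salt.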